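Which bonds have to be made and broken in `CCC(=O)/[C:9](=[CH:1]/[CH:8]=[CH2:7])[CH:6]=[CH2:3]>>CCC(=O)[C:9]1=[CH:6][CH2:3][CH2:7][CH:8]=[CH:1]1`? One bond has to be made, C7-C3, and none has to be broken. The other changes are changes of order along a chain of carbons.

What does that chain look like in the reactant? It runs C7, C8, C1, C9, C6, C3, with double bonds at C7-C8, C1-C9 and C6-C3 and single bonds at C8-C1 and C9-C6. That makes a conjugated triene, and its two ends, C7 and C3, are methylene ends.

Can those ends meet? The middle double bond, C1-C9, carries C8 on one carbon and C6 on the other, and as drawn these two stand cis across it. The carbonyl group stands on C9, trans to C8.

What becomes of the double bonds? As C7-C3 forms, C7-C8 and C6-C3 each drop to a single bond. C1-C9 drops to a single bond as well, while C8-C1 and C9-C6 each rise to a double bond.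

What comes out? The product `CCC(=O)[C:9]1=[CH:6][CH2:3][CH2:7][CH:8]=[CH:1]1` is a ring of six carbons with two double bonds, joined through one single bond, and with two neighbouring methylene carbons, C3 and C7. The propanoyl group stays on C9, now a ring carbon, and as drawn none of its bonds changes. C9 bears a double bond on both sides of the arrow, to C1 on the left and to C6 on the right. No atom enters or leaves, and no hydrogen changes its carbon: reactant and product are isomers.

What does the ring closure cost?

No structure was relaxed in a solvent: each number there rests on single points at the gas-phase geometries and is set against the gas phase; energies are electronic, at B3LYP-D3(BJ)/def2-SVP, the barrier counted from the minimum at the reactant end of the path; 0.5 kcal/mol or less counts as about the same.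

In the calculation the ring closure has a barrier of 18.8 kcal/mol in the gas phase.

In acetonitrile the conductor-like model lowers the barrier by 0.3 kcal/mol and SMD lowers it by 0.9 kcal/mol: the first counts as about the same as in the gas phase.

In toluene the conductor-like model lowers the barrier by 0.2 kcal/mol and SMD lowers it by 0.7 kcal/mol: the first counts as about the same as in the gas phase.

Acetonitrile and toluene leave the barrier about where the other does, 0.1 kcal/mol apart, both in the conductor-like model.

Charges are IAO charges.

The labelled atoms are the carbons of the triene chain as drawn, C7, C8, C1, C9, C6 and C3, and at them C7-C3 forms, C8-C1 and C9-C6 rise to double bonds, and C7-C8, C1-C9 and C6-C3 drop to single bonds.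

Signs aside, the labelled atoms bear about as much charge at the transition state as at the reactant end of the path.

In every 100 steps computed alike whose labelled atoms bear about as much charge, signs aside, at the transition state, acetonitrile in the conductor-like model lowers the barrier in 47, raises it in 18 and leaves it about the same in 35: this step belongs to the 35 with about the same barrier; in SMD acetonitrile lowers this step's barrier.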